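The ethyl member: `[CH:4]#[N+:5][NH-:6].CC/[CH:9]=[CH:1]/[N+](=O)[O-]>>CC[C@@H:9]1[CH:4]=[N:5][NH:6][C@H:1]1[N+](=O)[O-]`

The methoxy member: `[CH:4]#[N+:5][NH-:6].CO/[CH:9]=[CH:1]/[N+](=O)[O-]>>CO[C@H:9]1[CH:4]=[N:5][NH:6][C@@H:1]1[N+](=O)[O-]`

The two reactions shown share their class: either one, taken from left to right as drawn, is a 1,3-dipolar cycloaddition of a nitrile imine to an alkene.

One swap separates the two: the ethyl member has an ethyl group on C9 where the methoxy member has a methoxy group. Left-hand side, both members: two separate molecules. One is the nitrile imine, identical in both, with C4 triple-bonded to N5, a plus charge on N5 and a minus charge on N6, which carries a hydrogen. The other is the alkene, with a double bond between C9 and C1, the nitro group on C1 and the varied group on C9. Right-hand side, both members: one molecule, a five-membered ring running C9, C4, N5, N6, C1 and back to C9. New on this side: C4-C9 forms and N6-C1 forms, and these two bonds close the ring. C4-N5 drops to a double bond, C9-C1 drops to a single bond, and the charges on N5 and N6 are gone. No pair of bonded atoms comes apart. Note for later: the changed group sits directly on C9, an atom whose bonds change, on both sides. On the left C9 is an alkene carbon; on the right it is a ring carbon bonded to C4 and C1. The ethyl member's group joins C9 through a methylene carbon, the methoxy member's through oxygen.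

The four numbers rest on the structures optimised at B3LYP-D3(BJ)/def2-SVP; one definition serves both members: right-hand side less left-hand side, taken between the separate, relaxed molecules of the two sides; which member has the lower, that is the more negative, reaction energy is said only for differences above 1.0 kcal/mol; neither the kind of energy nor the medium changes: each number is an electronic reaction energy in the gas phase.

Taken at M06-2X/def2-TZVP, the reaction energy is -67.1 kcal/mol in the ethyl member's case and -60.1 kcal/mol in the methoxy member's; the ethyl member's reaction energy is the lower of the two, by 7.0 kcal/mol.

For the reaction energy at ωB97M-V/def2-TZVP the calculation returns -70.7 kcal/mol for the ethyl member and -63.7 kcal/mol for the methoxy member, so that the ethyl member lies 7.0 kcal/mol lower.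

On paper, the methoxy member's reaction forwards and the ethyl member's backwards add up to an exchange, whose energy is the methoxy member's reaction energy less the ethyl member's.

Between M06-2X/def2-TZVP and ωB97M-V/def2-TZVP the shifts in reaction energy are -3.6 kcal/mol for the ethyl member, -3.6 kcal/mol for the methoxy member; the difference is +7.0 kcal/mol both times: unchanged to the tenth.

For this class the count runs over 178 pairs, which draw on 213 reactions: the median shift of a reaction energy is 3.4 kcal/mol in size, the median change of a difference 0.2 kcal/mol; eight in ten differences change by 0.5 kcal/mol or less; 120 pairs can be ranked at M06-2X/def2-TZVP, and at ωB97M-V/def2-TZVP the ranking is unchanged in 114, reversed in none and lost, as too close, in 6; this pair is one of the pairs counted for the class.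

If a pair is a new one of this class, estimate the difference at ωB97M-V/def2-TZVP by the one at M06-2X/def2-TZVP; eight times out of ten the two lie within 0.5 kcal/mol; the ranking is kept in 114 of 120 ranked pairs; one reaction energy alone shifts by 3.4 kcal/mol in the median, at least double the 0.2 kcal/mol of a difference; agreement between the two settings is counted; the accuracy of either level is a separate matter.

In this pair the difference is the same to the tenth at both settings, within the rule's 0.5 kcal/mol; at M06-2X/def2-TZVP as at ωB97M-V/def2-TZVP, the lower reaction energy belongs to the ethyl member.

How often such an estimate holds was counted on some computed cases of the class; for further cases it may hold less often.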